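Start with the ring of six atoms in which the bonds change, and read it off the reaction as drawn: `Br[C:8]([CH:1]=[CH2:5])=[CH2:7].O=C1C=C(Br)C(=O)[CH:4]=[CH:9]1>>O=C1C=C(Br)C(=O)[C@@H:4]2[CH2:5][CH:1]=[C:8](Br)[CH2:7][C@H:9]12`. Walk round that ring: C1, C5, C4, C9, C7, C8. C4 and C9 are neighbours in the ring of `O=C1C=CC(=O)C(Br)=C1`, and C5, C1, C8 and C7 are the four-carbon chain of `[CH2:5]=[CH:1][C:8](=[CH2:7])Br`, with its bromine on C8. The step drawn here, read from left to right, is a Diels-Alder reaction.

Which bonds change? C5-C4 and C7-C9 form, and these are the two new bonds. C5-C1 drops to a single bond, C8-C7 drops to a single bond, C4-C9 drops to a single bond, and C1-C8 rises to a double bond. The transition state is exo.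

How high is the climb to that saddle point? And when you say "the barrier", which number do you mean? Let us settle the convention. Here the level is ωB97M-V/def2-TZVP//B3LYP-D3(BJ)/def2-SVP in the gas phase, energies are told in electronic energy and a barrier is measured from the separated molecules, save where something else is named. For this saddle point, the calculation gives a 15.7 kcal/mol barrier at ωB97M-V/def2-TZVP//B3LYP-D3(BJ)/def2-SVP in the gas phase, in electronic energy, above the separated molecules.

Now go through the kinds of energy, one at a time. What happens when you bring in the zero-point energy? The climb comes out as a 17.2 kcal/mol barrier at ωB97M-V/def2-TZVP//B3LYP-D3(BJ)/def2-SVP in the gas phase, in electronic energy with zero-point energy, above the separated molecules. At B3LYP-D3(BJ)/def2-SVP in the gas phase, electronic energy with zero-point energy in place of electronic energy raises the barrier, counted from the separated molecules, by 1.5 kcal/mol.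

And enthalpy? Here you read a 16.7 kcal/mol barrier at ωB97M-V/def2-TZVP//B3LYP-D3(BJ)/def2-SVP in the gas phase, in enthalpy, above the separated molecules. At B3LYP-D3(BJ)/def2-SVP in the gas phase, enthalpy in place of electronic energy moves the barrier, counted from the separated molecules, by 1.0 kcal/mol: the two values count as about the same.

Next comes the free energy. Taken for activation, it is the gap between the saddle point and the reactants, each in the chosen standard state, and it is the quantity that enters a rate expression. With harmonic vibrations, you arrive at a 30.6 kcal/mol barrier at ωB97M-V/def2-TZVP//B3LYP-D3(BJ)/def2-SVP in the gas phase, in free energy (harmonic, 1 atm), above the separated molecules. At B3LYP-D3(BJ)/def2-SVP in the gas phase, free energy (harmonic, 1 atm) in place of electronic energy raises the barrier, counted from the separated molecules, by 14.9 kcal/mol.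

What about the low modes? Their treatment leads to a 31.6 kcal/mol barrier at ωB97M-V/def2-TZVP//B3LYP-D3(BJ)/def2-SVP in the gas phase, in free energy (low modes after Grimme, 1 atm), above the separated molecules.

And the standard state? Change it, and the harmonic route reaches a 28.7 kcal/mol barrier at ωB97M-V/def2-TZVP//B3LYP-D3(BJ)/def2-SVP in the gas phase, in free energy (harmonic, 1 M), above the separated molecules. The route with the treated low modes stands at a 29.7 kcal/mol barrier at ωB97M-V/def2-TZVP//B3LYP-D3(BJ)/def2-SVP in the gas phase, in free energy (low modes after Grimme, 1 M), above the separated molecules.

Where does the step lead? The path shows a reaction energy of -38.1 kcal/mol at B3LYP-D3(BJ)/def2-SVP in the gas phase, in electronic energy, between the minima at the two ends of the path. The step has a reaction energy of -41.8 kcal/mol at ωB97M-V/def2-TZVP//B3LYP-D3(BJ)/def2-SVP in the gas phase, in electronic energy, between the minima at the two ends of the path.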